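The ring in which the bonds change has five atoms at the saddle point of `CC[C:3]#[N+:9][N-:6]C.C/[CH:1]=[CH:5]/CO>>CC[C:3]1=[N:9][N:6](C)[C@@H:1](C)[C@@H:5]1CO`: C3, N9, N6, C1 and C5. As drawn, from left to right, this step is a 1,3-dipolar cycloaddition of a nitrile imine to an alkene. What can be read off the structures alone? C3 carries an ethyl group and N6 a methyl group; C1 carries a methyl group and C5 a hydroxymethyl group. Two bonds form, C3-C5 and N6-C1, and C5-C1 drops to a single bond. In the product, C3 and N9 are joined by a double bond.

None of that gives a height. A barrier is a barrier at some level, so the first thing to ask of any such number is where its geometry came from. The saddle point and the minima on both sides were optimised at B3LYP-D3(BJ)/def2-SVP, and every other level here is a single point on those geometries. Energies are given in electronic energy at B3LYP-D3(BJ)/def2-SVP in the gas phase and a barrier is counted from the separated molecules, unless something else is named. Three questions are open. How far does the barrier shift with the basis set, and in which direction? How high is it at each level? And what becomes of the reaction energy?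

Take the shifts first, one basis set after another. From B3LYP-D3(BJ)/def2-SVP to B3LYP-D3(BJ)/6-31G(d)//B3LYP-D3(BJ)/def2-SVP the barrier, counted from the separated molecules, falls by 1.2 kcal/mol; both barriers are in electronic energy in the gas phase. Is the shift for the remaining basis set of the same size and sign? From B3LYP-D3(BJ)/def2-SVP to B3LYP-D3(BJ)/def2-TZVP//B3LYP-D3(BJ)/def2-SVP the barrier, counted from the separated molecules, rises by 1.8 kcal/mol; both barriers are in electronic energy in the gas phase.

Now the heights, with the geometry's own level as the base. The step has a barrier of 2.4 kcal/mol at B3LYP-D3(BJ)/def2-SVP in the gas phase, in electronic energy, above the separated molecules. With the next basis set comes a barrier of 1.2 kcal/mol at B3LYP-D3(BJ)/6-31G(d)//B3LYP-D3(BJ)/def2-SVP in the gas phase, in electronic energy, above the separated molecules. A sceptic also asks what the starting point does to this number. Start the count at the complex, and the step has a barrier of 6.7 kcal/mol at B3LYP-D3(BJ)/6-31G(d)//B3LYP-D3(BJ)/def2-SVP in the gas phase, in electronic energy, above the complex of the two partners. Keep basis-set superposition in mind: with a double-zeta basis, partners that sit close use each other's basis functions, so the complex and the saddle point both come out a few kcal/mol too low relative to the separated molecules. One level remains, and its number is needed as well. The step has a barrier of 4.2 kcal/mol at B3LYP-D3(BJ)/def2-TZVP//B3LYP-D3(BJ)/def2-SVP in the gas phase, in electronic energy, above the separated molecules.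

Where do the two sides end up, and does that number differ from level to level? The step has a -66.0 kcal/mol reaction energy at B3LYP-D3(BJ)/def2-SVP in the gas phase, in electronic energy, between the separate, relaxed molecules of the two sides. Beside it stands a -66.4 kcal/mol reaction energy at B3LYP-D3(BJ)/6-31G(d)//B3LYP-D3(BJ)/def2-SVP in the gas phase, in electronic energy, between the separate, relaxed molecules of the two sides. The last single point brings a -58.8 kcal/mol reaction energy at B3LYP-D3(BJ)/def2-TZVP//B3LYP-D3(BJ)/def2-SVP in the gas phase, in electronic energy, between the separate, relaxed molecules of the two sides. Outside that comparison, for steps of this kind the more reliable ωB97M-V/def2-TZVP puts the reaction energy about 12 kcal/mol lower than B3LYP-D3(BJ)/def2-TZVP does, which would make it about -71 kcal/mol for this step. ωB97M-V/def2-TZVP also gives this step a barrier of 5.2 kcal/mol above the separated molecules, though there it is not clearly the better level.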